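In `[c:3]1c(cc(c(c1)C#N)C(F)(F)F)N(C[CH:8]=[CH2:1])C(=O)[C@]1(NN=C(C(F)(F)F)C1)CC>>c12cc(c(C#N)c[c:3]1[CH2:1][CH:8]CN2C(=O)[C@@]1(CC(=NN1)C(F)(F)F)CC)C(F)(F)F`, C3 is the radical carbon of an aryl ring, and one of its two ring neighbours bears the amide nitrogen. On the same ring a trifluoromethyl group stands para to C3 and a cyano group meta to it. The amide nitrogen also carries the allyl group: its methylene is bonded to C8, and C8 is joined by a double bond to the terminal carbon C1. Neither C1 nor C8 bears any substituent besides hydrogen and that methylene. The amide carbonyl is bonded to a ring carbon that bears an ethyl group, in a five-membered ring with two adjacent nitrogens. As drawn, the step is a closure of a six-membered ring by an aryl radical onto an allyl group.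

Between the two drawings, C1-C3 forms and C1-C8 drops to a single bond, and the unpaired electron of the product sits on C8. Two questions concern the geometry. How much has the double bond stretched at the saddle point, and how close have C1 and C3 come there? For the double bond, the calculation returns C1-C8 measuring 1.32 Å at the reactant end of the path and a C1-C8 distance of 1.34 Å in the transition state. The new bond appears as a C1-C3 distance of 2.33 Å in the transition structure. The closed ring of the product has a C1-C3 length of 1.51 Å at the product end, beside C1-C8 of length 1.49 Å at the path's end.

What remains open is the energy: what is the barrier, and where does the step finish? Energies and geometries were computed with OrbMol v2 (a neural network potential). For the energies, the scale is gas-phase electronic energy, from the reactant-side minimum. The ring closure faces a barrier of 3.5 kcal/mol. The step as a whole comes out with a -40.9 kcal/mol reaction energy, from start to end of the path. The path was followed from one initial conformer. The potential aims to copy ωB97M-V with def2-TZVPD.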